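`O=[C:9]1[CH2:1][C@:3](c2ccccc2)(c2ccccc2F)[O:5]1`

Start with what hangs on the reacting atoms: C3 carries a phenyl ring and a fluorophenyl ring, C1 is a methylene, C9 is a carbonyl carbon and O5 is the ring oxygen, all in `O=[C:9]1[CH2:1][C@:3](c2ccccc2)(c2ccccc2F)[O:5]1>>O=[C:9]=[O:5].Fc1ccccc1[C:3](c1ccccc1)=[CH2:1]`. The step drawn here, read from left to right, is a loss of carbon dioxide from a beta-lactone ([2+2] cycloreversion to an alkene).

The reactant is one molecule, and its core is a four-membered ring. Walking round it: C9, C1, C3, O5, then back to C9. C9 bears the exocyclic carbonyl oxygen, which carries no label and stays doubly bonded on both sides of the arrow. C1 bears two hydrogens and links C9 to C3. C3 is the quaternary carbon: besides C1 and O5 it holds both aryl rings directly, so it has four different groups and is a stereocentre as drawn. Note for later: the fluorine stands ortho to the ring carbon attached to C3, and the other aryl ring is plain phenyl. Neither aryl ring has a bond that changes. O5 links C3 to C9, the ester oxygen of the lactone.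

Two ring bonds break, C1-C9 and C3-O5, and they share no atom. C1-C3 rises to a double bond, and O5-C9 rises to a double bond. Nothing comes in from outside; one molecule gives two. New on the right: carbon dioxide, `O=[C:9]=[O:5]`, with C9 now bearing two oxygens, and the alkene `[CH2:1]=[C:3](c1ccccc1)c1ccccc1F`, a terminal methylene at C1 with both aryl rings on C3.

The geometries come from B3LYP-D3(BJ)/def2-SVP; the barriers, electronic energies in the gas phase, count from the reactant at its lowest located minimum. This step's barrier is 29.7 kcal/mol at B3LYP-D3(BJ)/def2-SVP and 36.8 kcal/mol at ωB97M-V/def2-TZVP: it moves by +7.1 kcal/mol. For that change the class's median is +6.4 kcal/mol over 166 steps computed alike; eight of ten lie between +4.3 kcal/mol and +8.0 kcal/mol; this step lies inside that span. The barrier at B3LYP-D3(BJ)/def2-SVP with the class's median added came within 2.1 kcal/mol of the barrier at ωB97M-V/def2-TZVP in eight of ten or more of these steps: allow for as much on a next step of the class. Tried on this step: 36.1 kcal/mol expected, 36.8 kcal/mol found at ωB97M-V/def2-TZVP: off by 0.7 kcal/mol, inside the allowance.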